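`[N-:4]=[N+:1]=[O:2].COB(OC)[C:9]#[CH:7]`

What happens to the atoms of this step, on each of its two sides?

Look at the ring of atoms in which the bonds change: it holds O2, N1, N4, C7 and C9, and the labelled reaction marks each of them: `[N-:4]=[N+:1]=[O:2].COB(OC)[C:9]#[CH:7]>>COB(OC)[c:9]1[o:2][n:1][n:4][cH:7]1`.

As drawn, from left to right, this step is a 1,3-dipolar cycloaddition of nitrous oxide to an alkyne.

On the left stand two molecules. Nitrous oxide, `[N-:4]=[N+:1]=[O:2]`, is a chain of three atoms with N1 in the middle, bearing the formal positive charge, N4 at one end, bearing the formal negative charge, and O2 at the other end. The alkyne, `[CH:7]#[C:9]B(OC)OC`, has C9 and C7 joined by a triple bond. A boron atom bearing two methoxy groups sits on C9, and a hydrogen sits on C7. On the right stands one molecule, `COB(OC)[c:9]1[cH:7][n:4][n:1][o:2]1`, a ring of five atoms. Two bonds form: O2-C9 joins the oxygen end of the chain to the carbon bearing boron, and N4-C7 joins the nitrogen end to the carbon bearing hydrogen. In a Kekulé drawing of the product, O2-N1 drops to a single bond and C9-C7 drops to a double bond. The formal charges on N1 and N4 are gone from the drawing of the product.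

Both reaction energies are differences between the separate, relaxed molecules of the two sides, product side less reactant side; the level is B3LYP-D3(BJ)/def2-SVP in the gas phase, for geometries and harmonic frequencies too; throughout this class two molecules become one; 298.15 K, every species an ideal gas at 1 atm; the entropy term means minus the temperature times the entropy of the product side less that of the reactant side, so lost entropy shows as a plus. This step's reaction energy: -42.4 kcal/mol in electronic energy, -27.3 kcal/mol in free energy; the correction is +15.1 kcal/mol. The entropy term alone comes to +12.8 kcal/mol: the product is one molecule where two moved and turned freely, and that motion is now vibration; the rest of the correction, +2.3 kcal/mol, is zero-point energy and thermal enthalpy. Over all 30,148 computed steps in which two molecules become one, whatever their class, none larger than 28 non-hydrogen atoms, the corrections have +18.1 kcal/mol as their median, and four in five of them lie from +16.0 kcal/mol to +19.8 kcal/mol; without a class to go by, the rule by the count of molecules gives the estimate: the electronic reaction energy plus 18.1 kcal/mol, with a margin of 2.1 kcal/mol. That margin comes from the classes counted, most of them cycloadditions, and does not hold for every class: many steps that join two molecules add only about 15 kcal/mol. For the 119 steps counted in this class alone the correction has a median of +15.0 kcal/mol and spans +14.5 kcal/mol to +16.3 kcal/mol in four cases of five; the step told here stands inside that range. The class's own rule puts the reaction energy in free energy of a further step of the class at its electronic reaction energy plus 15.0 kcal/mol, margin 1.3 kcal/mol, and at least four in five of the counted corrections lie that near the median; the margins told here describe the correction's spread, not the reaction energy's accuracy. On this step the rule by the count of molecules gives -24.3 kcal/mol against -27.3 kcal/mol computed: 3.0 kcal/mol apart, outside the count's margin of 2.1 kcal/mol. By the class's median, -42.4 kcal/mol plus 15.0 kcal/mol, the estimate for this step is -27.4 kcal/mol: a gap of 0.1 kcal/mol to the computed -27.3 kcal/mol, inside the class's margin of 1.3 kcal/mol; of the two the class's rule lands nearer.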